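Two new bonds have to be made in `COC(=O)[C:4]#[N+:6][N-:3]C.Fc1cc(F)cc([C:8]#[N:5])c1>>COC(=O)[c:4]1[n:6][n:3](C)[c:8](-c2cc(F)cc(F)c2)[n:5]1`: C4-N5 and N3-C8. Read the drawing carefully. On the left, C4-N6 and N5-C8 are triple bonds, and on the right both stand inside a five-membered ring of C4, N6, N3, C8 and N5. The methyl group stays on N3, the ester group on C4 and the difluorophenyl ring on C8. As drawn, from left to right, this step is a 1,3-dipolar cycloaddition of a nitrile imine to a cyano group.

What is open? How high is the barrier of this step, which of its numbers do you quote, and from where do you count it? Here the level is ωB97M-V/def2-TZVP//B3LYP-D3(BJ)/def2-SVP in the gas phase, energies are told in electronic energy and a barrier is measured from the separated molecules, save where something else is named. The climb to the saddle point comes out as a 9.0 kcal/mol barrier in electronic energy above the separated molecules at ωB97M-V/def2-TZVP//B3LYP-D3(BJ)/def2-SVP in the gas phase.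

Now change the kind of energy, one term at a time. What does zero-point energy do? You arrive at a 9.3 kcal/mol barrier in electronic energy with zero-point energy above the separated molecules at ωB97M-V/def2-TZVP//B3LYP-D3(BJ)/def2-SVP in the gas phase. Going from electronic energy to electronic energy with zero-point energy at B3LYP-D3(BJ)/def2-SVP in the gas phase moves the barrier, counted from the separated molecules, by 0.3 kcal/mol: the two values count as about the same.

And enthalpy? The enthalpy of activation is the heat content of the saddle point minus the heat content of the starting molecules at constant pressure. For this step you get a 9.2 kcal/mol barrier in enthalpy above the separated molecules at ωB97M-V/def2-TZVP//B3LYP-D3(BJ)/def2-SVP in the gas phase. Going from electronic energy to enthalpy at B3LYP-D3(BJ)/def2-SVP in the gas phase moves the barrier, counted from the separated molecules, by 0.2 kcal/mol: the two values count as about the same.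

Free energy is the next kind. Here the saddle point carries a 21.2 kcal/mol barrier in free energy (harmonic, 1 atm) above the separated molecules at ωB97M-V/def2-TZVP//B3LYP-D3(BJ)/def2-SVP in the gas phase. Going from electronic energy to free energy (harmonic, 1 atm) at B3LYP-D3(BJ)/def2-SVP in the gas phase raises the barrier, counted from the separated molecules, by 12.2 kcal/mol. What happens when the low modes are treated after Grimme? You reach a 22.7 kcal/mol barrier in free energy (low modes after Grimme, 1 atm) above the separated molecules at ωB97M-V/def2-TZVP//B3LYP-D3(BJ)/def2-SVP in the gas phase. Now the standard state: you find a 19.3 kcal/mol barrier in free energy (harmonic, 1 M) above the separated molecules at ωB97M-V/def2-TZVP//B3LYP-D3(BJ)/def2-SVP in the gas phase and a 20.8 kcal/mol barrier in free energy (low modes after Grimme, 1 M) above the separated molecules at ωB97M-V/def2-TZVP//B3LYP-D3(BJ)/def2-SVP in the gas phase.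

Where does the count begin? So far it has begun from the separated molecules. The two partners also form a complex, and that minimum at the reactant end of the path is a zero of its own. Counted from there, the saddle point stands at a 15.6 kcal/mol barrier in electronic energy above the complex of the two partners at ωB97M-V/def2-TZVP//B3LYP-D3(BJ)/def2-SVP in the gas phase. The same start gives you a 16.3 kcal/mol barrier in free energy (low modes after Grimme, 1 atm) above the complex of the two partners at ωB97M-V/def2-TZVP//B3LYP-D3(BJ)/def2-SVP in the gas phase.

Where does the step lead? The path ends with a -74.2 kcal/mol reaction energy in electronic energy between the minima at the two ends of the path at B3LYP-D3(BJ)/def2-SVP in the gas phase. The calculation arrives at a -79.4 kcal/mol reaction energy in electronic energy between the minima at the two ends of the path at ωB97M-V/def2-TZVP//B3LYP-D3(BJ)/def2-SVP in the gas phase.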